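`COC(=O)[C:3]1=[C:7](CC#N)[CH2:4][C:9](=[O:6])[CH2:8]1`

What becomes of this cyclic ketone, and how high is the barrier on the way there?

Let us take it slowly and start with the ring as drawn, before any energy comes in. It has five atoms: C3, C7, C4, C9 and C8. C9 is the carbonyl carbon, doubly bonded to O6, and it has a methylene group on each side, C4 and C8. The other two ring atoms, C3 and C7, share a double bond. C3 carries the ester group. C7 carries a methylene group that ends in a cyano group. Each of these two alkene carbons is also bonded to one of the ring methylenes: C7 to C4, and C3 to C8.

Now write the step out: `COC(=O)[C:3]1=[C:7](CC#N)[CH2:4][C:9](=[O:6])[CH2:8]1>>COC(=O)[C:3]([C:7](CC#N)=[CH2:4])=[CH2:8].[C-:9]#[O+:6]`. The step drawn here, read from left to right, is a cheletropic loss of carbon monoxide from a cyclic ketone to a diene.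

Read the two sides against each other, atom by atom. Two bonds break, C4-C9 and C8-C9, and C9 leaves with O6 as carbon monoxide. What stays behind is an open chain of four carbons: C4, C7, C3 and C8. In that chain C4-C7 rises to a double bond, C3-C8 rises to a double bond, and C7-C3 drops to a single bond; in the carbon monoxide, C9-O6 rises to a triple bond. The ester group stays on C3, and the arm with the cyano group stays on C7.

That is all the drawing tells us. For the numbers we need two conventions. Energies are given in electronic energy at B3LYP-D3(BJ)/def2-SVP in the gas phase, unless something else is named, and a barrier is counted from the minimum at the reactant end of the path. By bond order is meant the Wiberg bond order in the IAO basis, by charge the IAO charge.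

The bonds to watch along the path are the two that hold C9 in the ring. What do C4-C9 and C8-C9 look like partway up? 27% into the stretch of the path in which the bonds change, the electronic energy at B3LYP-D3(BJ)/def2-SVP in the gas phase stands at 38.7 kcal/mol above the minimum at the reactant end of the path; C4-C9 is 1.94 Å long (bond order 0.68), C8-C9 is 1.69 Å long (0.84).

Where does the top of the path lie? The transition state comes at 55% of the stretch of the path in which the bonds change. The path has a single stage.

How high is that transition state? The calculation gives a 55.1 kcal/mol barrier in electronic energy above the minimum at the reactant end of the path at B3LYP-D3(BJ)/def2-SVP in the gas phase. Beside it stands a 56.7 kcal/mol barrier in electronic energy above the minimum at the reactant end of the path at ωB97M-V/def2-TZVP//B3LYP-D3(BJ)/def2-SVP in the gas phase.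

And how far have C4-C9 and C8-C9 gone at the transition state? The two breaking bonds have made 59% of their change in bond order at the transition state, on average: by that measure (under 40% early, over 60% late) it is central; where it lies on the way, in per cent of the stretch, is another measure.

Now look at C9 once more. What is left of C4-C9 and C8-C9 beyond the transition state? 96% into the stretch of the path in which the bonds change, the electronic energy at B3LYP-D3(BJ)/def2-SVP in the gas phase stands at 40.9 kcal/mol above the minimum at the reactant end of the path; C4-C9 is 2.70 Å long (bond order 0.05), C8-C9 is 2.58 Å long (0.07).

At 96% of that stretch the path is not yet at its end: the energy there lies 9.8 kcal/mol above the minimum at the product end of the path. The whole step carries a 31.1 kcal/mol reaction energy in electronic energy between the minima at the two ends of the path at B3LYP-D3(BJ)/def2-SVP in the gas phase. With the geometries unchanged, a better level, ωB97M-V/def2-TZVP, gives this step a reaction energy of +25.8 kcal/mol.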